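How far along its path does the saddle point lie when this ketene meets formaldehyde, and does that go with its class?

The groups that sit on and next to the reacting atoms can be read straight off the drawing: `C[C:4](=[O:5])[C:3](c1cccnc1)=[C:2]=[O:1].[CH2:10]=[O:9]>>C[C:4]1=[C:3](c2cccnc2)[C:2](=[O:1])[O:9][CH2:10][O:5]1`. C3 bears a pyridine ring, joined through a ring carbon with one carbon between it and the ring nitrogen. C4 bears a methyl group, and O5 is its ketone oxygen. C2 is the ketene carbon between C3 and O1, doubly bonded to each. In formaldehyde, `[CH2:10]=[O:9]`, C10 carries two hydrogens and O9 is its carbonyl oxygen.

The step drawn here, read from left to right, is a [4+2] cycloaddition of an alpha-oxoketene with a carbonyl compound to a 1,3-dioxin-4-one.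

Now let us go through the atoms that change, one molecule at a time. In the alpha-oxoketene `C[C:4](=[O:5])[C:3](=[C:2]=[O:1])c1cccnc1`, the chain O5, C4, C3, C2 is the four-atom stretch that reacts: a carbon-oxygen double bond at one end, joined by the single bond C4-C3 to the ketene double bond C3-C2 at the other. Formaldehyde brings the two-atom stretch C10, O9. Each end of the chain meets one end of that pair: O5 meets the methylene carbon C10, and C2 meets the oxygen O9. So two bonds form, O5-C10 and C2-O9.

As drawn, nothing breaks outright, and the remaining changes are changes of bond order. C4-C3 rises to a double bond. O5-C4 drops to a single bond, C3-C2 drops to a single bond, and C10-O9 drops to a single bond. O1 stays drawn as a carbonyl oxygen on C2.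

The product `C[C:4]1=[C:3](c2cccnc2)[C:2](=[O:1])[O:9][CH2:10][O:5]1` holds a six-membered ring. Go round it by its atoms: C4, C3, C2, O9, C10, O5, and back to C4. The methyl group stays on C4 and the pyridine ring stays on C3, so these two groups sit on the two ends of the double bond C4-C3. C2 carries O1 as a carbonyl oxygen, and C10 stands between the two ring oxygens O5 and O9, still with its two hydrogens.

At B3LYP-D3(BJ)/def2-SVP in the gas phase: electronic energies, counted from the complex of the two partners; a bond's progress is the share made of its change in Wiberg bond order between the path's two ends. 7.4 kcal/mol is the barrier, -32.2 kcal/mol the reaction energy. At the saddle point O5-C10 measures 2.16 Å (bond order 0.18) and C2-O9 measures 2.15 Å (bond order 0.17). There the two forming bonds have come 17% of their way on the mean; in its class, 136 steps computed alike, the median is 24% and eight of ten lie between 19% and 32%: this step lies under the lower end of that span. Up to a reaction energy of -22.6 kcal/mol, their median, these steps make up the more downhill half, with saddle points at a median of 22%; the other half at 27%: in this class the bonds have come less far at the saddle points of the more downhill steps; this step is of the more downhill half. Beside two other classes computed alike, from the most downhill on, each with its median reaction energy and the median of how far the bonds have come at its saddle points: a 1,3-dipolar cycloaddition of a carbonyl oxide to an alkene, 66 steps: -52.5 kcal/mol, 21%; this step's class, 136 steps: -22.6 kcal/mol, 24%; an electrocyclic ring opening of a cyclobutenone to a vinylketene, 701 steps: -1.1 kcal/mol, 59%. In this step's class the bonds have come within 8 points of the class's median in eight of ten or more of the steps: so much to allow for on a next step of the class; less far the more downhill that next step is.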